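How high is the barrier that the two ring systems of this molecule must cross to turn past each other? The answer begins at the drawing.

`n1[n:7][c:2](-[c:9]2[c:3]3[cH:4]cn(C)c3cc[cH:1]2)[n:6]2c1ccc(Nc1cc(OC)c(c(c1)OC)OC)[cH:5]2`

C9 sits in the six-membered ring of the indole unit, and C2 sits in the five-membered ring of a fused bicycle whose bridgehead is N6. The other ring of that bicycle carries an anilino group bearing methoxy groups, far from the moving bond. No bond forms or breaks: this is the passage of two joined aromatic rings through one plane. Around C9-C2, C1 bears a hydrogen, C3 belongs to a fused ring, N7 is bare and N6 belongs to a fused ring. H1 sits on C1, H4 sits on the carbon of the pyrrole ring bonded to C3, and H5 sits on the carbon bonded to N6. The neural network potential OrbMol v2 provided the structures and energies. Going through the plane brings C3 past N7 and C1 past N6. A second flat form, C3 beside N6, was left out.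

The forecaster read the two flanks of the bond and noted that N7 offered only a lone pair, whereas the ring neighbour of N6 pointed H5 toward the moving bond. In the flat form to be crossed, H1 was taken to push straight against H5, and that contact was judged the main clash. H4 was thought to meet N7 tightly, though a weak attraction between that hydrogen and the nitrogen and the splayed outer angles of the five-membered rings seemed to soften the meeting. Conjugation between the two electron-rich rings was held to favour flatness somewhat, yet not enough to beat the hydrogen contact, and the forecaster therefore pictured a start twisted further than a simple biaryl, with bulk on both flanks. The opposite flat form, with H4 against H5, looked far worse, which made this passage the easier one. For the height, the forecaster began from the modest cost of a phenyl analogue and added a little, reasoning that the contact at N7 kept the molecule from bending away from the clash between H1 and H5. The distant anilino group was set aside as having little effect, and the forecast settled on a moderate barrier.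

The results follow along the path, geometry first. The potential was trained to match ωB97M-V in def2-TZVPD. The angle between the two ring planes goes from about 40° in the starting form to 1° at the top of the barrier and to about 40° in the final form. At the top of the barrier the torsion angle C3-C9-C2-N6 comes to 178°. C9-C2 keeps the value 1.47 Å from start to end, and in the starting form the angle C3-C9-C2 is 120°, at the top of the barrier 119°, in the final form 120°. Where C3 passes N7, the nearest approach is H4···N7 at 2.38 Å. On the edge where C1 faces N6, the closest contact at the top of the barrier is H1···H5 at 1.71 Å. Numbers mean gas-phase electronic energy, measured from the starting form. The turn carries a barrier of 3.4 kcal/mol. The path started from a single initial conformer. The end minus the start comes to 0.3 kcal/mol, and the two count as level. The guess of 6.0 kcal/mol for the barrier ended up 2.6 kcal/mol too high. The guess of 50° for the twist at the start was about 10° too wide.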